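Two new bonds have to be made in `C[CH:9]=[O:3].C[C:7](O)=[C:1](C)C>>C[C@@H:9]1[O:3][C:1](C)(C)[C@@:7]1(C)O`: C7-C9 and C1-O3. Two others stay in place: C7-C1 drops to a single bond, and C9-O3 drops to a single bond. No bond of the drawn structures breaks outright.

The partners can be read from the drawing. In `C[CH:9]=[O:3]` the carbonyl carbon C9 carries a methyl group and a hydrogen, and O3 is bonded to C9 alone. In `C[C:1](C)=[C:7](C)O` the double bond joins C7 and C1. C7 carries a hydroxyl group and a methyl group, and C1 carries two methyl groups. Each partner brings one double bond, and each atom of these double bonds gets a new neighbour from the other molecule: C9 is joined to C7, and O3 is joined to C1. The drawn product is `C[C@@H:9]1[O:3][C:1](C)(C)[C@@:7]1(C)O`, a four-membered ring of one oxygen and three carbons. Its ring runs from C9 through O3, C1 and C7 back to C9. The hydroxyl group stays on C7, both methyl groups stay on C1, and the methyl group and hydrogen stay on C9. The hydroxyl hydrogen on C7 takes no part in the bond changes as drawn.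

Two matters stay open in the drawing: the height of the path and the place of its transition state. For this discussion, what follows is electronic energy at B3LYP-D3(BJ)/def2-SVP in the gas phase wherever nothing else is named, with each barrier counted from the complex of the two partners. Likewise, by bond order is meant the Wiberg bond order in the IAO basis, by charge the IAO charge. On the course of the reaction, the path has a single stage.

The pairs to look at are C7 with C9 and C1 with O3. At 2% of the stretch of the path in which the bonds change the electronic energy at B3LYP-D3(BJ)/def2-SVP in the gas phase is 18.8 kcal/mol above the complex of the two partners, with C7-C9 at 2.36 Å (bond order 0.08), C1-O3 at 2.67 Å (0.03).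

Where does the transition state lie? The transition state comes at 53% of the stretch of the path in which the bonds change. How far have the two forming bonds come there? The two forming bonds have made 52% of their change in bond order at the transition state, on average: by that measure (under 40% early, over 60% late) it is central; where it lies on the way, in per cent of the stretch, is another measure. How high is that point? The calculation gives a barrier of 54.9 kcal/mol in electronic energy above the complex of the two partners at B3LYP-D3(BJ)/def2-SVP in the gas phase. Beside it stands a barrier of 54.0 kcal/mol in electronic energy above the complex of the two partners at ωB97M-V/def2-TZVP//B3LYP-D3(BJ)/def2-SVP in the gas phase.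

Beyond the transition state, C7-C9 and C1-O3 are the bonds to look at again. At 99% of the stretch of the path in which the bonds change the electronic energy at B3LYP-D3(BJ)/def2-SVP in the gas phase is 19.7 kcal/mol above the complex of the two partners, with C7-C9 at 1.53 Å (bond order 0.95), C1-O3 at 1.74 Å (0.80). At 99% of that stretch the path is not yet at its end: the energy there lies 20.7 kcal/mol above the minimum at the product end of the path. The computed path has a reaction energy in electronic energy between the minima at the two ends of the path at B3LYP-D3(BJ)/def2-SVP in the gas phase that comes to -1.0 kcal/mol.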